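`CC[C:3](/[CH:1]=[N:5]/c1ccccc1F)=[N+:9]=[N-:7]`

The group on N5 is the one position that varies in this series, and twelve groups are tried there: 2-fluorophenyl, 4-acetylphenyl, 3-methoxyphenyl, tert-butyl, phenyl, acetoxymethyl, 3,5-difluorophenyl, 4-fluorophenyl, dimethoxymethyl, 3-cyanophenyl, 2-chlorophenyl and cyclobutyl. The reaction can be read from one member, the 2-fluorophenyl case: `CC[C:3](/[CH:1]=[N:5]/c1ccccc1F)=[N+:9]=[N-:7]>>CC[c:3]1[cH:1][n:5](-c2ccccc2F)[n:7][n:9]1`. Everything outside the group on N5 is shared by all twelve. C3 carries an ethyl group and is doubly bonded to N9, which is doubly bonded to N7; N9 bears a formal positive charge and N7 a formal negative one. C3 is also joined to C1, and C1 is doubly bonded to N5. N5 and N7 are the two ends of this open chain, and the drawn change is that they meet. N5-N7 forms, the one new bond of the drawing. No atom leaves the molecule. The product carries a five-membered ring of two carbons and three nitrogens, with the ethyl group on one carbon and the varied group on one nitrogen. In that ring, written with localised bonds, C1-C3 rises to a double bond, and N5-C1 and C3-N9 each drop to a single bond.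

The varied group is bonded directly to N5, one of the two atoms of the new bond. The drawings fall into two sets. Eight members join N5 to a carbon of a benzene ring, and four join it to a saturated carbon. Among the eight, phenyl has no further group on the ring. In 2-fluorophenyl and 2-chlorophenyl the halogen stands on the ring carbon next to the one bonded to N5. In 3-methoxyphenyl, 3-cyanophenyl and 3,5-difluorophenyl the groups stand at the meta positions, and in 4-fluorophenyl and 4-acetylphenyl the group stands opposite the carbon bonded to N5. Among the four, the tert-butyl member, `CC[C:3](/[CH:1]=[N:5]/C(C)(C)C)=[N+:9]=[N-:7]`, has a carbon bearing three methyl groups on N5. In cyclobutyl that carbon belongs to a four-membered ring. The dimethoxymethyl member, `CCC(/C=N/C(OC)OC)=[N+]=[N-]`, has two oxygens on that carbon, and in acetoxymethyl it is a methylene bearing the oxygen of an ester group.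

How high is the climb to the transition state of this ring closure? Which quantity, if any, varies with it from member to member?

For the energies that come next, unless something else is named, an energy here is an electronic energy at ωB97M-V/def2-TZVP on geometries from B3LYP-D3(BJ)/def2-SVP in the gas phase and a barrier is counted from the minimum at the reactant end of the path. The members can be set side by side in pairs that cross the groupings just drawn. Two substituted benzene rings make up one pair, and the barrier in electronic energy above the minimum at the reactant end of the path at ωB97M-V/def2-TZVP//B3LYP-D3(BJ)/def2-SVP in the gas phase for the 2-fluorophenyl member, 8.6 kcal/mol, and that for the 4-acetylphenyl member, 9.2 kcal/mol, are about the same. A ring and a saturated group stand together in another, where the barrier in electronic energy above the minimum at the reactant end of the path at ωB97M-V/def2-TZVP//B3LYP-D3(BJ)/def2-SVP in the gas phase for the 3-methoxyphenyl member, 9.1 kcal/mol, and that for the tert-butyl member, 8.2 kcal/mol, are about the same. The bare phenyl ring meets a group with an ester, and the barrier in electronic energy above the minimum at the reactant end of the path at ωB97M-V/def2-TZVP//B3LYP-D3(BJ)/def2-SVP in the gas phase for the phenyl member, 9.0 kcal/mol, and that for the acetoxymethyl member, 9.2 kcal/mol, are about the same. Both rings of the next pair carry fluorine, and the barrier in electronic energy above the minimum at the reactant end of the path at ωB97M-V/def2-TZVP//B3LYP-D3(BJ)/def2-SVP in the gas phase for the 3,5-difluorophenyl member, 9.3 kcal/mol, and that for the 4-fluorophenyl member, 9.1 kcal/mol, are about the same. Two oxygens on the carbon at N5 then meet a cyano group on a ring: the barrier in electronic energy above the minimum at the reactant end of the path at ωB97M-V/def2-TZVP//B3LYP-D3(BJ)/def2-SVP in the gas phase for the dimethoxymethyl member, 9.2 kcal/mol, and that for the 3-cyanophenyl member, 9.4 kcal/mol, are about the same. In the remaining pair a chlorine-bearing ring meets the cyclobutyl group, and the barrier in electronic energy above the minimum at the reactant end of the path at ωB97M-V/def2-TZVP//B3LYP-D3(BJ)/def2-SVP in the gas phase for the 2-chlorophenyl member, 8.9 kcal/mol, and that for the cyclobutyl member, 9.1 kcal/mol, are about the same. Over all twelve, the calculation leaves a range of 1.2 kcal/mol between the lowest and the highest value of the barrier in electronic energy above the minimum at the reactant end of the path at ωB97M-V/def2-TZVP//B3LYP-D3(BJ)/def2-SVP in the gas phase in the series.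

With the barriers in place, the open question is what else changes from one group to another, taken one quantity at a time. The reaction energy comes next, sampled across the groupings. The tert-butyl group on N5 gives a reaction energy for the tert-butyl member of -30.4 kcal/mol in electronic energy between the minima at the two ends of the path at ωB97M-V/def2-TZVP//B3LYP-D3(BJ)/def2-SVP in the gas phase. Beside it stands a reaction energy for the cyclobutyl member of -29.4 kcal/mol in electronic energy between the minima at the two ends of the path at ωB97M-V/def2-TZVP//B3LYP-D3(BJ)/def2-SVP in the gas phase. Of the two groups with oxygen, the ester gives a reaction energy for the acetoxymethyl member of -27.5 kcal/mol in electronic energy between the minima at the two ends of the path at ωB97M-V/def2-TZVP//B3LYP-D3(BJ)/def2-SVP in the gas phase. Next comes a reaction energy for the dimethoxymethyl member of -25.5 kcal/mol in electronic energy between the minima at the two ends of the path at ωB97M-V/def2-TZVP//B3LYP-D3(BJ)/def2-SVP in the gas phase. On the ring side, the bare phenyl case gives a reaction energy for the phenyl member of -25.9 kcal/mol in electronic energy between the minima at the two ends of the path at ωB97M-V/def2-TZVP//B3LYP-D3(BJ)/def2-SVP in the gas phase. The ring with the cyano group gives a reaction energy for the 3-cyanophenyl member of -23.7 kcal/mol in electronic energy between the minima at the two ends of the path at ωB97M-V/def2-TZVP//B3LYP-D3(BJ)/def2-SVP in the gas phase.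

Now the transition state itself. Where along the path does it stand? For the charges that come below, the bond orders are of Wiberg's kind, in the IAO basis and the charges are IAO charges, at B3LYP-D3(BJ)/def2-SVP. The transition state is early in all twelve members. How far apart are the two atoms of the new bond at that point? The optimised structures have an N5-N7 distance of 2.33 Å at the transition state of the tert-butyl member, an N5-N7 distance of 2.32 Å at the transition state of the 2-chlorophenyl member and an N5-N7 distance of 2.23 Å at the transition state of the dimethoxymethyl member. Among the other rings, the calculation places an N5-N7 distance of 2.30 Å at the transition state of the phenyl member beside an N5-N7 distance of 2.27 Å at the transition state of the 3-cyanophenyl member.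

The last quantity is the charge on the two atoms of the new bond, and the contrast of interest lies between members. On the atom that holds the varied group, the two groups with oxygen carry -0.31 e on N5 at the transition state of the acetoxymethyl member and -0.30 e on N5 at the transition state of the dimethoxymethyl member. Beside these stand -0.28 e on N5 at the transition state of the tert-butyl member and -0.27 e on N5 at the transition state of the phenyl member. At the other atom of the new bond, the calculation assigns -0.07 e on N7 at the transition state of the tert-butyl member and -0.03 e on N7 at the transition state of the 3-cyanophenyl member.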